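Take the two partners as drawn, `C[CH:4]=[C:7]=O` and `[O:8]=[CH:9]C1CCC1`. In the ketene, C4 carries a methyl group and one hydrogen. C4 is double-bonded to C7, and C7 also carries a doubly bonded oxygen. In the aldehyde, C9 is the carbonyl carbon, double-bonded to O8, and it bears one hydrogen and the cyclobutyl group. What has to change to reach `C[C@@H:4]1[C:7](=O)[O:8][C@@H:9]1C1CCC1`? Two bonds form, C4-C9 and C7-O8. C4-C7 drops to a single bond, and C9-O8 drops to a single bond. Read the product as drawn and you find C4, C7, O8 and C9 joined in a ring, with the methyl group still on C4, the cyclobutyl group still on C9, and the other oxygen doubly bonded to C7.

What would you expect from these structures alone? The forecaster reasoned that C7 would be highly electrophilic. It reasoned that the aldehyde oxygen would be the nucleophilic end of the carbonyl and would reach toward C7 first. The forecaster concluded that C7-O8 would change before C4-C9. C4 should then swing toward C9 to close the second contact. The forecaster expected a single stage with no intermediate minimum along the way. It judged that the transition state would be central. The forecaster argued that the barrier would come from a carbonyl oxygen of modest nucleophilicity and from a geometry kept twisted by the formal orbital-symmetry constraint.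

Now let us turn to the calculation. You need its conventions before any number: energies are given in electronic energy at B3LYP-D3(BJ)/def2-SVP in the gas phase, unless something else is named, and a barrier is counted from the complex of the two partners. For the bonds, charges are IAO charges and bond orders are Wiberg bond orders in the IAO basis.

Where on the path is the summit? The transition state lies at 31% of the stretch of the path in which the bonds change. Stand at that spot and look at the two contacts that are becoming bonds: 31% into the stretch of the path in which the bonds change, the electronic energy at B3LYP-D3(BJ)/def2-SVP in the gas phase stands at 24.3 kcal/mol above the complex of the two partners; C4-C9 is 2.36 Å long (bond order 0.29), C7-O8 is 1.75 Å long (0.46). How tall is the climb? The calculation comes to a barrier of 24.3 kcal/mol in electronic energy above the complex of the two partners at B3LYP-D3(BJ)/def2-SVP in the gas phase. Right beside it stands a barrier of 26.4 kcal/mol in electronic energy above the complex of the two partners at ωB97M-V/def2-TZVP//B3LYP-D3(BJ)/def2-SVP in the gas phase. The blind forecast of 25.0 kcal/mol for the barrier in electronic energy above the complex of the two partners at B3LYP-D3(BJ)/def2-SVP in the gas phase was 0.7 kcal/mol too high, which counts as a hit. As to the placing of the summit, the blind forecast that the transition state would be central does not hold: judged by how far the bond changes have come, the transition state is early. The forecast that the path would run in one stage holds: the path has a single stage.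

And what about the sequence of the two new bonds? Take each one in turn and ask where its change reaches the midpoint. C7-O8 is half changed at 34% of the stretch of the path in which the bonds change. C4-C9 is half changed at 43% of that stretch. The blind forecast that C7-O8 would change before C4-C9 along the path has the numbers leaning its way: they put C7-O8 ahead, though not by enough on every measure for a firm call.

Walk on toward the product end now, and look once more at the same two contacts: 98% into the stretch of the path in which the bonds change, the electronic energy at B3LYP-D3(BJ)/def2-SVP in the gas phase stands at 11.7 kcal/mol below the complex of the two partners; C4-C9 is 1.62 Å long (bond order 0.93), C7-O8 is 1.38 Å long (0.99).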